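In `N#Cc1ccc([C:9]2=[CH:3][CH2:1][CH2:5]2)cc1>>N#Cc1ccc([C:9]([CH:3]=[CH2:1])=[CH2:5])cc1`, the one substituent on the carbons of the ring, as drawn, is an aryl group: a benzene ring bonded to C9 and bearing a cyano group para to that bond. The step drawn here, read from left to right, is an electrocyclic ring opening of a cyclobutene. The four-membered ring of the reactant runs C9, C3, C1, C5 and back to C9, and all four of its atoms are carbon. C9 and C3 share the ring's double bond. C9 carries no hydrogen: its three neighbours are C3, C5 and the aryl carbon. C3 bears one hydrogen and has C9 and C1 as neighbours. C1 and C5 are methylene carbons, each with two hydrogens, and they are joined by the C1-C5 single bond, the ring bond opposite the C3-C9 double bond. Neither C1 nor C5 carries a substituent beyond hydrogen. All four ring bonds change. C1-C5 breaks, and it is the one bond lost outright. C1-C3 rises to a double bond, C9-C5 rises to a double bond, and C3-C9 drops to a single bond. No new bond joins atoms that were apart, and no hydrogen changes its carbon, so reactant and product are isomers. The product `[CH2:1]=[CH:3][C:9](=[CH2:5])c1ccc(C#N)cc1` is a diene with a chain of four carbons: C5 and C1 are now the methylene ends of its two double bonds, C3 keeps its one hydrogen, and C9 bears the aryl group with its cyano group unchanged. Both barriers are electronic energies in the gas phase, counted from the reactant at its lowest located minimum, on geometries from B3LYP-D3(BJ)/def2-SVP. The barrier of this step: 36.2 kcal/mol at B3LYP/def2-SVP; 35.4 kcal/mol at B3LYP-D3(BJ)/def2-SVP; the move, -0.8 kcal/mol. In its class, 208 steps computed alike, the same change comes to -0.7 kcal/mol in the median and to between -1.0 kcal/mol and +0.1 kcal/mol in eight of ten: this step lies inside that span. The barrier at B3LYP/def2-SVP with the class's median added came within 0.8 kcal/mol of the barrier at B3LYP-D3(BJ)/def2-SVP in eight of ten or more of these steps: allow for as much on a next step of the class. On this step itself 36.2 kcal/mol with the median added gives 35.5 kcal/mol, 0.1 kcal/mol from the 35.4 kcal/mol at B3LYP-D3(BJ)/def2-SVP: within that allowance.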